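Student: How high is the barrier when these two molecules close to a ring, and what does the transition state look like?

Let us begin with what the forecaster could see, and what not. It saw the drawn structures, the list of bonds that change, and the question asked. It saw no number of the calculation. The whole reaction is `[CH:1]#[N+:7][NH-:6].CC(C)[C:5](C)=[CH2:8]>>CC(C)[C@:5]1(C)[CH:1]=[N:7][NH:6][CH2:8]1`. To fix the names, partner A is `[CH:1]#[N+:7][NH-:6]`, which bears C1, N6 and N7, and partner B is `[CH2:8]=[C:5](C)C(C)C`, which bears C5 and C8. In partner A the chain runs C1, N7, N6, with a formal positive charge on N7 and a formal negative charge on N6. In partner B, C5 carries a methyl and an isopropyl group, while C8 is a plain methylene end. C1-C5 forms and N6-C8 forms, and the product `CC(C)[C@:5]1(C)[CH:1]=[N:7][NH:6][CH2:8]1` is a ring of five atoms in which C5 has four carbon neighbours.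

Now the reasoning from these structures alone. The forecaster reasoned that C1 has to approach the alkene carbon that bears both alkyl groups, and it thought that this approach would be costly. The C1-C5 distance at the transition state should therefore be pushed outward, in the forecaster's view. The forecaster thought that N6-C8 would catch up at the open methylene end. The forecaster argued that the alkyl groups would help the alkene a little, but it judged that the cost of attack at C5 would weigh heavier. For the free energy, the forecaster reasoned that two molecules must be brought together and that rotors of the alkyl groups would be frozen. The barrier was therefore expected to lie well above its electronic part. The forecaster pictured both new bonds as still far from their final lengths, and it concluded that the transition state would be central.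

Then the calculation, geometry first. At the saddle point the reacting atoms form a ring of five atoms, and the path runs in one stage. The optimised structure has C1-C5 at 2.30 Å at the transition state. The forecast of 2.35 Å for C1-C5 came out 0.05 Å too long, which counts as a hit. The second new bond appears as N6-C8 at 2.40 Å. On this distance, the forecast of 2.25 Å for N6-C8 came out 0.15 Å too short, which counts as a hit. The forecast order of the two distances does not hold, though: C1-C5 is the shorter, not N6-C8. For scale, the finished ring has C1-C5 at 1.52 Å at the product end of the path and N6-C8 at 1.47 Å.

How far have the bonds come by then? A word on terms: by bond order is meant the Wiberg bond order in the IAO basis, by charge the IAO charge, at B3LYP-D3(BJ)/def2-SVP. Counted this way, C1-C5 stands at 27% of its change in bond order at the transition state, and N6-C8 stands at 24% of its change in bond order. The alkene bond appears as C5-C8 with a bond order of 1.64. As to the place of the saddle point on the path, the blind forecast that the transition state would be central does not hold: the transition state is early.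

Last, the height you asked about. The convention comes before any energy: unless something else is named, an energy here is a free energy (harmonic, 1 atm) at ωB97M-V/def2-TZVP on geometries from B3LYP-D3(BJ)/def2-SVP in the gas phase, and a barrier is counted from the separated molecules. The ring closure ends with a reaction energy in free energy (harmonic, 1 atm) between the separate, relaxed molecules of the two sides at ωB97M-V/def2-TZVP//B3LYP-D3(BJ)/def2-SVP in the gas phase that comes to -45.7 kcal/mol. The climb depends on the functional: one finds a barrier in free energy (harmonic, 1 atm) above the separated molecules at B3LYP-D3(BJ)/def2-SVP in the gas phase that comes to 21.1 kcal/mol. Another functional yields a barrier in free energy (harmonic, 1 atm) above the separated molecules at PBE0-D3(BJ)/def2-TZVP//B3LYP-D3(BJ)/def2-SVP in the gas phase that comes to 22.6 kcal/mol. The reference value is a barrier in free energy (harmonic, 1 atm) above the separated molecules at ωB97M-V/def2-TZVP//B3LYP-D3(BJ)/def2-SVP in the gas phase that comes to 24.5 kcal/mol. The blind forecast of 28.0 kcal/mol for the barrier in free energy (harmonic, 1 atm) above the separated molecules at ωB97M-V/def2-TZVP//B3LYP-D3(BJ)/def2-SVP in the gas phase came out 3.5 kcal/mol too high.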